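Start with the groups at the reacting atoms, and read them off this drawing: `O=[N+]([O-])[C:6]([CH2:1][CH2:8][CH:9]=[CH2:3])=[CH2:2]>>O=[N+]([O-])[C:6](=[CH2:1])[CH2:2][CH2:3][CH:9]=[CH2:8]`. What sits on C6? A nitro group, with its positive nitrogen bonded straight to C6 and its two oxygens beyond that, one of them drawn with a negative charge. Every other reacting carbon carries hydrogens alone. Now walk along the chain. C2 is a methylene end, doubly bonded to C6. C1 is a methylene group on the other side of C6, and it is joined to C8, a second methylene group. C8 is joined to C9, which carries one hydrogen, and C9 is doubly bonded to C3, the other methylene end. So what do you have on the left? One open chain of six carbons, running C2, C6, C1, C8, C9, C3, with a double bond at each end and the nitro group on the second carbon.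

Now compare the two sides without their labels. The reactant is `C=CCCC(=C)[N+](=O)[O-]` and the product is `C=CCCC(=C)[N+](=O)[O-]`: you are looking at one and the same compound, and the labels alone tell the two apart.

The step drawn here, read from left to right, is a Cope rearrangement.

Which bonds change, then? C3-C2 forms, and it joins the two ends of the chain. C8-C1 breaks, and that is the central bond of the chain. Four more bonds change their order. C1-C6 rises to a double bond. C9-C8 rises to a double bond. C6-C2 drops to a single bond. C3-C9 drops to a single bond.

What does that do to the nitro group? It stays on C6, and C6 now has its double bond to C1, which has become a methylene end. C8 is the new methylene end on the far side of the chain, doubly bonded to C9. C2 and C3 are now the two methylene groups in the middle of the new chain, which runs C1, C6, C2, C3, C9, C8.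

And what shape do the reacting atoms take on the way? At the saddle point of the calculation they form a ring of six atoms, a chair.

Energies are electronic, at B3LYP-D3(BJ)/def2-SVP in the gas phase, counted from the minimum at the reactant end of the path; how far a bond has come means the share made of its change in Wiberg bond order between the path's two ends. The step has a barrier of 24.7 kcal/mol and a reaction energy of 0.0 kcal/mol. At the saddle point C3-C2 measures 1.78 Å (bond order 0.68) and C8-C1 measures 1.78 Å (bond order 0.68). At the saddle point the two forming and breaking bonds have come 50% of their way on the mean; its class, 509 steps computed alike, has a median of 49%, with eight of ten from 47% to 53%: this step lies inside that span. Of these steps the half with a reaction energy of -2.0 kcal/mol or under has its saddle points at a median of 48%, the other half at 50%: in this class the bonds have come less far at the saddle points of the steps with the lower reaction energies; this step is of the half with the higher reaction energies. Three classes, computed alike and ordered by their median reaction energies, each with that median and, behind it, the median of how far the bonds have come at its saddle points: a 1,3-dipolar cycloaddition of a sulfine (a thiocarbonyl oxide) to an alkyne, 405 steps: -57.5 kcal/mol, 30%; a transfer of two hydrogens from an amine borane to a carbonyl group, 97 steps: -15.3 kcal/mol, 38%; this step's class, 509 steps: -2.0 kcal/mol, 49%. A next step of this step's class has 4 points to allow for around the class's median: eight of ten or more of its steps keep within that; less far the lower that next step's reaction energy. At the more reliable ωB97M-V/def2-TZVP the median reaction energy for the 1,3-dipolar cycloaddition of a sulfine to an alkyne would be about -50 kcal/mol in place of -57.5 kcal/mol.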